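Notes on this step, drawn in full: `c1cc([C@H:3]2[CH:11]=[CH:4][CH2:10][CH:1]=[CH:2]2)co1>>c1cc(-[c:3]2[cH:11][cH:4][cH:10][cH:1][cH:2]2)co1.[H][H]`. Left side: one molecule, `[CH:4]1=[CH:11][CH:3](c2ccoc2)[CH:2]=[CH:1][CH2:10]1`, a six-membered carbocycle with a furan ring as its one substituent, attached through the furan carbon next but one to the furan oxygen. That furan sits on C3, which also bears H3. The other reacting carbon, C10, is a methylene carbon with H10 as one of its two hydrogens, and it carries no substituent. Two ring carbons lie between C3 and C10 each way round: C11 and C4 on one path, C2 and C1 on the other. As drawn, from left to right, this step is a loss of dihydrogen from a cyclohexa-1,4-diene to an arene. Right side: two molecules. One is `[cH:10]1[cH:4][cH:11][c:3](-c2ccoc2)[cH:2][cH:1]1`, a benzene ring bonded directly to the furan, and the other is dihydrogen, `[H][H]`. H3-H10 is the new bond, and it joins the two hydrogens that came from separate ring carbons. C3-H3 and C10-H10 are the bonds that break. C3-C11, C3-C2, C4-C10 and C10-C1, drawn single on the left, gain double-bond character in the product ring. C11-C4 and C1-C2, the two drawn double bonds of the left side, give up double-bond character there. A reaction energy here is the product side's energy less the reactant side's, taken between the separate, relaxed molecules of the two sides; everything here is at B3LYP-D3(BJ)/def2-SVP in the gas phase, the geometries and harmonic frequencies too; throughout this class one molecule becomes two; 298.15 K, every species an ideal gas at 1 atm. This step has an electronic reaction energy of -6.1 kcal/mol; in free energy it stands at -19.8 kcal/mol: a correction of -13.7 kcal/mol. -8.0 kcal/mol is the entropy term by itself: splitting one molecule into two trades vibration for translation and rotation; zero-point energy and thermal enthalpy make up the other -5.7 kcal/mol of the correction. Over 8,144 computed steps of every class in which one molecule becomes two (up to 24 non-hydrogen atoms), around a median of -15.1 kcal/mol, four in five of the corrections lie from -17.1 kcal/mol to -13.3 kcal/mol; without a class to go by, the estimate is the electronic reaction energy less 15.1 kcal/mol, give or take 2.0 kcal/mol. That margin comes from the steps counted, most of which lose a small molecule, and does not hold for every class: many steps that split a molecule take off about 18 kcal/mol. Among 117 counted steps of this class the median correction is -13.8 kcal/mol; -15.3 kcal/mol to -13.3 kcal/mol holds four in five; the step told here stands inside that range. To estimate the reaction energy in free energy of a further step of this class, take 13.8 kcal/mol off its electronic reaction energy and allow 1.5 kcal/mol, that range's farthest reach from its median; a margin here is on the correction alone, not on the reaction energy's own accuracy. Here the rule by the count of molecules yields -21.2 kcal/mol and the calculation -19.8 kcal/mol: a gap of 1.4 kcal/mol, inside that rule's margin of 2.0 kcal/mol. By the class's rule the estimate is -6.1 kcal/mol less 13.8 kcal/mol, or -19.9 kcal/mol: a gap of 0.1 kcal/mol to the computed -19.8 kcal/mol, inside that rule's margin of 1.5 kcal/mol; the nearer estimate is the class's.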